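`C[C-:1](C)[NH+:3]=[CH2:8].C[C:9]1(C)O[CH2:6]1`

The ring in which the bonds change has five atoms, C1, N3, C8, C9 and C6, and it spans two molecules: `C[C-:1](C)[NH+:3]=[CH2:8].C[C:9]1(C)O[CH2:6]1>>C[C:1]1(C)[NH:3][CH2:8][C:9](C)(C)O[CH2:6]1`. Of these five, C1, N3 and C8 belong to `[CH2:8]=[NH+:3][C-:1](C)C`. C1 bears two methyl groups and the formal negative charge, N3 bears a hydrogen and the formal positive charge, and C8 is a methylene end joined to N3 by a double bond. C9 and C6 belong to `C[C:9]1(C)[CH2:6]O1`, a three-membered ring closed by an oxygen atom. C9 bears two methyl groups, and C6 is a methylene carbon.

Read across the structures, the changes are these. C1-C6 forms and C9-C8 forms, so each new bond joins a carbon with two methyl groups to a methylene carbon. C9-C6 breaks, while the oxygen stays attached to both of these carbons. C8-N3 drops to a single bond. The oxygen lies outside the ring of five. The product, `C[C:1]1(C)[CH2:6]O[C:9](C)(C)[CH2:8][NH:3]1`, has a ring of six that holds N3 and the oxygen, and it carries neither formal charge.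

The drawings leave the course of these changes open. For the computed structures, the charges are IAO charges and the bond orders are of Wiberg's kind, in the IAO basis. How high is the transition state? Where on the path does it lie? How far have the two new bonds come there, each set against the other? Does the path run in one stage or in several? For the energies, the level is B3LYP-D3(BJ)/def2-SVP in the gas phase and the energies are given in electronic energy, unless something else is named; a barrier is counted from the complex of the two partners.

The atoms to watch are C1 and C6, C9 and C8, and the pair C9 and C6 in the three-membered ring. 1% into the stretch of the path in which the bonds change, the electronic energy at B3LYP-D3(BJ)/def2-SVP in the gas phase stands at 28.5 kcal/mol above the complex of the two partners; C1-C6 is 2.55 Å long (bond order 0.05), C9-C8 is 2.56 Å long (0.05), C9-C6 is 1.56 Å long (0.93).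

The highest point of the profile is the next place to stop. The climb to the saddle point comes out as a 48.5 kcal/mol barrier in electronic energy above the complex of the two partners at B3LYP-D3(BJ)/def2-SVP in the gas phase. Beside it stands a 50.5 kcal/mol barrier in electronic energy above the complex of the two partners at ωB97M-V/def2-TZVP//B3LYP-D3(BJ)/def2-SVP in the gas phase. The transition state lies at 32% of the stretch of the path in which the bonds change, and judged by how far the bond changes have come, the transition state is early. For the two new bonds, C1-C6 and C9-C8 are about equally far along at the transition state. As for the course of the whole path, the path runs in one stage.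

The three bonds can also be placed on the path one at a time. C1-C6 reaches half of its change at 41% of the stretch of the path in which the bonds change, and C9-C8 reaches half of its change at 41% of that stretch. For the bond within the three-membered ring, C9-C6 reaches half of its change at 35% of that stretch.

Further along, the same three pairs of atoms are the things to look at once more. 50% into the stretch of the path in which the bonds change, the electronic energy at B3LYP-D3(BJ)/def2-SVP in the gas phase stands at 37.8 kcal/mol above the complex of the two partners; C1-C6 is 2.20 Å long (bond order 0.61), C9-C8 is 2.21 Å long (0.60), C9-C6 is 2.03 Å long (0.22). At 50% of that stretch the path is not yet at its end: the energy there lies 101.4 kcal/mol above the minimum at the product end of the path. For the whole step the calculation gives a reaction energy of -63.6 kcal/mol in electronic energy between the minima at the two ends of the path at B3LYP-D3(BJ)/def2-SVP in the gas phase.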